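`Fc1c(F)c(F)c([C@@H:4]2[CH2:2][C:8](c3ccccc3)=[N:6]2)c(F)c1F`

A pentafluorophenyl group and one hydrogen sit on C4, a phenyl group sits on C8, and C2 carries two hydrogens in the reaction `Fc1c(F)c(F)c([C@@H:4]2[CH2:2][C:8](c3ccccc3)=[N:6]2)c(F)c1F>>Fc1c(F)c(F)c(/[CH:4]=[N:6]\[C:8](c2ccccc2)=[CH2:2])c(F)c1F`. Every carbon of the pentafluorophenyl ring apart from the one attached to C4 bears a fluorine, and two of these fluorines stand on the carbons directly next to that attachment point. The phenyl group on C8 carries no substituents of its own. The reactant is a four-membered ring of three carbons and one nitrogen. Its atoms run from C4 through C2 and C8 to N6 and back to C4, with a double bond between C8 and N6. N6 bears no substituent, and C4 is the one stereocentre of the reactant, drawn as a single enantiomer. In the reaction, C2-C4 breaks and the ring opens. C8-N6 drops to a single bond, N6-C4 rises to a double bond, and C2-C8 rises to a double bond. The product is an open chain in which C4 is a carbon doubly bonded to N6 and no longer a stereocentre, C2 is a terminal methylene end on C8, and N6 links the two new double bonds.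

The numbers of 46 reactions of our own computing, each, as drawn, a four-electron ring opening of a 1-azetine, stand together on a card (a summary in numbers, counted over reactions of one class) of this reaction's class; they all start from a 1-azetine with a methoxy or phenyl group at position 2 and a group at position 4, or a 4-methyl-1-azetine with a second group at position 4; of each the card counts the path that forms the new carbon-nitrogen double bond in the (Z) form. Energies are electronic energies at ωB97M-V/def2-TZVP//B3LYP-D3(BJ)/def2-SVP in the gas phase; a barrier counts from the minimum at the reactant end of the path. The card's median barrier is 37.6 kcal/mol, and eight of ten of its barriers lie between 35.7 kcal/mol and 41.6 kcal/mol. With each member left out in turn, the median of the others misses its barrier by 1.8 kcal/mol on the mean and comes within two kcal/mol for 65% of them. For this reaction, left out of the count, the card says 37.6 kcal/mol. This reaction's calculated barrier is 40.7 kcal/mol. Among the card's barriers this one lies inside the span that holds eight of ten. Estimate and calculation lie 3.1 kcal/mol apart, the estimate too low; on the mean the card errs by 1.8 kcal/mol, so this miss is the larger. At the saddle point, for C2-C4 the card's middle eight tenths run from 2.15 Å to 2.19 Å, the card's estimate is 2.17 Å, the calculated length 2.16 Å.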